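Notes to self, on what "the barrier" means for one saddle point.

Bond bookkeeping for `C[Si](C)(C)[C:9](/[CH:2]=[CH:5]\[CH:8]=[CH:3]\C)=[C:6]=O>>C[Si](C)(C)[C:9]1=[CH:2][CH:5]=[CH:8][C@H:3](C)[C:6]1=O`: C6-C3 forms and no bond breaks. C9-C2 rises to a double bond, and C5-C8 rises to a double bond. C6-C9 drops to a single bond, C2-C5 drops to a single bond, and C8-C3 drops to a single bond. C9 carries the trimethylsilyl group on both sides, and C3 carries the methyl group on both sides. The oxygen stays on C6 throughout. The product holds a six-membered ring.

As drawn, from left to right, this step is a six-electron ring closure of a dienylketene to a cyclohexa-2,4-dienone.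

Two things are open. How high is the climb from the open chain to the saddle point? And does that figure stay put when the kind of energy changes, and if it moves, in which direction?

Convention for these notes: what follows is electronic energy at ωB97M-V/def2-TZVP on geometries from B3LYP-D3(BJ)/def2-SVP in the gas phase wherever nothing else is named, with each barrier counted from the reactant at its lowest located minimum.

Start from the bare number: the step faces a barrier in electronic energy above the reactant at its lowest located minimum at ωB97M-V/def2-TZVP//B3LYP-D3(BJ)/def2-SVP in the gas phase that comes to 15.3 kcal/mol.

Zero-point energy is the next term, and with it the step has a barrier in electronic energy with zero-point energy above the reactant at its lowest located minimum at ωB97M-V/def2-TZVP//B3LYP-D3(BJ)/def2-SVP in the gas phase that comes to 15.0 kcal/mol. Going from electronic energy to electronic energy with zero-point energy at B3LYP-D3(BJ)/def2-SVP in the gas phase moves the barrier, counted from the reactant at its lowest located minimum, by 0.3 kcal/mol, which counts as about the same.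

Enthalpy comes next, where the step has a barrier in enthalpy above the reactant at its lowest located minimum at ωB97M-V/def2-TZVP//B3LYP-D3(BJ)/def2-SVP in the gas phase that comes to 14.1 kcal/mol. Going from electronic energy to enthalpy at B3LYP-D3(BJ)/def2-SVP in the gas phase lowers the barrier, counted from the reactant at its lowest located minimum, by 1.2 kcal/mol.

What enters a rate constant is the cost of reaching the saddle point once temperature and the thermal motions of the molecule are counted in.

Here the step has a barrier in free energy (harmonic, 1 atm) above the reactant at its lowest located minimum at ωB97M-V/def2-TZVP//B3LYP-D3(BJ)/def2-SVP in the gas phase that comes to 17.3 kcal/mol. Going from electronic energy to free energy (harmonic, 1 atm) at B3LYP-D3(BJ)/def2-SVP in the gas phase raises the barrier, counted from the reactant at its lowest located minimum, by 2.0 kcal/mol.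

Reworking the low modes gives the step a barrier in free energy (low modes after Grimme, 1 atm) above the reactant at its lowest located minimum at ωB97M-V/def2-TZVP//B3LYP-D3(BJ)/def2-SVP in the gas phase that comes to 16.5 kcal/mol. Going from electronic energy to free energy (low modes after Grimme, 1 atm) at B3LYP-D3(BJ)/def2-SVP in the gas phase raises the barrier, counted from the reactant at its lowest located minimum, by 1.2 kcal/mol.

Last setting to change is the standard state. The harmonic route then arrives at a barrier in free energy (harmonic, 1 M) above the reactant at its lowest located minimum at ωB97M-V/def2-TZVP//B3LYP-D3(BJ)/def2-SVP in the gas phase that comes to 17.3 kcal/mol. The reworked low modes arrive at a barrier in free energy (low modes after Grimme, 1 M) above the reactant at its lowest located minimum at ωB97M-V/def2-TZVP//B3LYP-D3(BJ)/def2-SVP in the gas phase that comes to 16.5 kcal/mol.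

Now where the step leads. The step has a reaction energy of -22.2 kcal/mol in electronic energy between the minima at the two ends of the path at ωB97M-V/def2-TZVP//B3LYP-D3(BJ)/def2-SVP in the gas phase. It also shows a reaction energy of -22.6 kcal/mol in electronic energy between the minima at the two ends of the path at B3LYP-D3(BJ)/def2-SVP in the gas phase.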